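The bonds to make and break, by label, come straight from `CC[CH:4]=[C:2]=O.FC=[C:9]=[O:7]>>CC[C@@H:4]1[C:2](=O)[O:7]/[C:9]1=C/F`. The step drawn here, read from left to right, is a [2+2] cycloaddition of two ketenes to a 4-alkylidene beta-lactone (the diketene type). On the left, `CC[CH:4]=[C:2]=O` is a ketene with C2 as its central carbon and C4 as its end carbon, which carries an ethyl group and a hydrogen. The partner `[O:7]=[C:9]=CF` is a second ketene, with C9 as its central carbon and O7 as its oxygen, and a fluorine sits on its far end carbon. On the right stands one molecule, `CC[C@@H:4]1[C:2](=O)[O:7]/[C:9]1=C/F`, built on a four-membered ring of three carbons and one oxygen. C4-C9 forms, joining the ethyl-bearing end of the first ketene to the central carbon of the second. C2-O7 forms as well, tying the oxygen of the second ketene to the central carbon of the first. C4-C2 drops to a single bond. C9-O7 drops to a single bond. In the product, C4 is a stereocentre drawn with one configuration, and the double bond from C9 out of the ring to the fluorine-bearing carbon is drawn with one defined geometry. Both reaction energies are taken between the separate, relaxed molecules of the two sides, the reactant side's energy being taken off the product side's; throughout this class two molecules become one; a single level serves throughout, B3LYP-D3(BJ)/def2-SVP in the gas phase, for geometries and harmonic frequencies too; 298.15 K, every species an ideal gas at 1 atm. This step's reaction energy: -42.9 kcal/mol in electronic energy, -24.9 kcal/mol in free energy; the correction is +18.0 kcal/mol. +14.6 kcal/mol is the entropy term by itself: two freely moving molecules have become one, which trades translation and rotation for vibration; zero-point energy and thermal enthalpy make up the other +3.4 kcal/mol of the correction. Across all classes, over 22,021 computed steps in which two molecules become one (none larger than 28 non-hydrogen atoms), around a median of +18.1 kcal/mol, four in five of the corrections lie from +16.1 kcal/mol to +19.7 kcal/mol; a step of an unknown class can go by this: add 18.1 kcal/mol to its electronic reaction energy, give or take 2.0 kcal/mol. That margin comes from the classes counted, most of them cycloadditions, and does not hold for every class: many steps that join two molecules add only about 15 kcal/mol. The 134 steps counted for this class have their median correction at +17.4 kcal/mol, and four in five of the corrections lie between +16.9 kcal/mol and +18.1 kcal/mol; the step told here stands inside that range. To estimate the reaction energy in free energy of a further step of this class, add 17.4 kcal/mol to its electronic reaction energy and allow 0.7 kcal/mol, that range's farthest reach from its median; both margins are on the correction between the two kinds of energy, neither on the level's own error. On this step, by the count of molecules alone, -42.9 kcal/mol plus 18.1 kcal/mol gives -24.8 kcal/mol, 0.1 kcal/mol from the computed -24.9 kcal/mol: inside the count's margin of 2.0 kcal/mol. By the class's rule the estimate is -42.9 kcal/mol plus 17.4 kcal/mol, or -25.5 kcal/mol: a gap of 0.6 kcal/mol to the computed -24.9 kcal/mol, inside that rule's margin of 0.7 kcal/mol; on this step the rule by the count of molecules is the closer of the two.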